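The reactant `O=[S:2]1(=O)[CH2:3][CH:4]=[CH:6][C@H:1]1c1ccccn1` is a five-membered ring holding one sulfur and four carbons. S2 carries two oxygens. One neighbour of S2 is C3, a methylene group. The other is C1, which bears a pyridine ring, attached through the carbon beside the ring nitrogen. C4 and C6 share the double bond of the ring. The whole step reads `O=[S:2]1(=O)[CH2:3][CH:4]=[CH:6][C@H:1]1c1ccccn1>>O=[S:2]=O.c1ccc(/[CH:1]=[CH:6]/[CH:4]=[CH2:3])nc1`. C3-S2 breaks and C1-S2 breaks, so sulfur dioxide leaves as `O=S=O` and `[CH2:3]=[CH:4]/[CH:6]=[CH:1]/c1ccccn1` remains. C3-C4 rises to a double bond, and C6-C1 rises to a double bond. C4-C6 drops to a single bond.

How high is the saddle point of this step? A sceptic asks something else beforehand: what has to be known before any such figure means anything? Which kind of energy is quoted, and from which starting point is it counted? The convention comes first: what follows is electronic energy at ωB97M-V/def2-TZVP on geometries from B3LYP-D3(BJ)/def2-SVP in the gas phase wherever nothing else is named, with each barrier counted from the reactant at its lowest located minimum. On that footing the step has a 28.9 kcal/mol barrier in electronic energy above the reactant at its lowest located minimum at ωB97M-V/def2-TZVP//B3LYP-D3(BJ)/def2-SVP in the gas phase.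

That is the bare electronic energy. What becomes of the figure once zero-point energy is counted? With that term the step has a 27.1 kcal/mol barrier in electronic energy with zero-point energy above the reactant at its lowest located minimum at ωB97M-V/def2-TZVP//B3LYP-D3(BJ)/def2-SVP in the gas phase.

Enthalpy is the next kind to examine. The enthalpy of activation is the enthalpy of the transition state minus the enthalpy of the reactant, each including its vibrational and thermal terms. The calculation places the step at a 27.5 kcal/mol barrier in enthalpy above the reactant at its lowest located minimum at ωB97M-V/def2-TZVP//B3LYP-D3(BJ)/def2-SVP in the gas phase. Going from electronic energy to enthalpy at B3LYP-D3(BJ)/def2-SVP in the gas phase lowers the barrier, counted from the reactant at its lowest located minimum, by 1.4 kcal/mol.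

And what of free energy? In the harmonic treatment the step stands at a 26.3 kcal/mol barrier in free energy (harmonic, 1 atm) above the reactant at its lowest located minimum at ωB97M-V/def2-TZVP//B3LYP-D3(BJ)/def2-SVP in the gas phase. Going from electronic energy to free energy (harmonic, 1 atm) at B3LYP-D3(BJ)/def2-SVP in the gas phase lowers the barrier, counted from the reactant at its lowest located minimum, by 2.6 kcal/mol.

Does the handling of the low modes matter here? Treated after Grimme, they give a 26.4 kcal/mol barrier in free energy (low modes after Grimme, 1 atm) above the reactant at its lowest located minimum at ωB97M-V/def2-TZVP//B3LYP-D3(BJ)/def2-SVP in the gas phase. Going from electronic energy to free energy (low modes after Grimme, 1 atm) at B3LYP-D3(BJ)/def2-SVP in the gas phase lowers the barrier, counted from the reactant at its lowest located minimum, by 2.4 kcal/mol.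

What about the standard state? For the harmonic treatment the step comes to a 26.3 kcal/mol barrier in free energy (harmonic, 1 M) above the reactant at its lowest located minimum at ωB97M-V/def2-TZVP//B3LYP-D3(BJ)/def2-SVP in the gas phase. With the low modes after Grimme it comes to a 26.4 kcal/mol barrier in free energy (low modes after Grimme, 1 M) above the reactant at its lowest located minimum at ωB97M-V/def2-TZVP//B3LYP-D3(BJ)/def2-SVP in the gas phase.

One thing still has to be checked: from where does the count begin, and does another starting point give another figure? The minimum at the reactant end of the path is a starting point of its own. The calculation assigns the step a 28.8 kcal/mol barrier in electronic energy above the minimum at the reactant end of the path at ωB97M-V/def2-TZVP//B3LYP-D3(BJ)/def2-SVP in the gas phase.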